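Let us begin with what the drawing puts on the board: `FC(F)(F)[C:6](=[CH2:9])[N-:7][N+:8]#[C:5]c1ccccc1Cl>>FC(F)(F)[C:6]1=[N:7][N:8]=[C:5](c2ccccc2Cl)[CH2:9]1`. C5 carries a phenyl ring with a chlorine on the carbon next to the point of attachment, and C5 is drawn with a triple bond to N8, which bears the formal positive charge. N7 bears the formal negative charge and is joined to C6. C6 holds the trifluoromethyl group and a double bond to C9, the methylene end of the chain. So the two ends of the chain are C5 and C9, and the new bond is C5-C9. In the product the chain has become a five-membered ring. Reading across the arrow, C6-C9 drops to a single bond and N7-C6 rises to a double bond, while C5-N8 goes from triple to double as drawn.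

The step drawn here, read from left to right, is a 1,5-electrocyclisation of an N-vinyl nitrile imine.

How high is the barrier to this closure? And which of the numbers that belong to this one saddle point do we write down?

We need a convention on the board: unless the sentence names something else, read every energy as electronic energy at ωB97M-V/def2-TZVP on geometries from B3LYP-D3(BJ)/def2-SVP in the gas phase and every barrier as measured from the reactant at its lowest located minimum. For the bare electronic energy, the calculation finds a barrier of 17.2 kcal/mol above the reactant at its lowest located minimum, in electronic energy at ωB97M-V/def2-TZVP//B3LYP-D3(BJ)/def2-SVP in the gas phase.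

Now we walk through the kinds of energy. Zero-point energy is the vibrational energy that a molecule retains even in its lowest vibrational state. Including that term, we write a barrier of 16.4 kcal/mol above the reactant at its lowest located minimum, in electronic energy with zero-point energy at ωB97M-V/def2-TZVP//B3LYP-D3(BJ)/def2-SVP in the gas phase. Enthalpy comes next, with a barrier of 15.8 kcal/mol above the reactant at its lowest located minimum, in enthalpy at ωB97M-V/def2-TZVP//B3LYP-D3(BJ)/def2-SVP in the gas phase. Free energy in the harmonic treatment brings us to a barrier of 17.3 kcal/mol above the reactant at its lowest located minimum, in free energy (harmonic, 1 atm) at ωB97M-V/def2-TZVP//B3LYP-D3(BJ)/def2-SVP in the gas phase. Changing the standard state, we arrive at a barrier of 17.3 kcal/mol above the reactant at its lowest located minimum, in free energy (harmonic, 1 M) at ωB97M-V/def2-TZVP//B3LYP-D3(BJ)/def2-SVP in the gas phase. With Grimme's treatment of the low modes, the closure has a barrier of 17.0 kcal/mol above the reactant at its lowest located minimum, in free energy (low modes after Grimme, 1 atm) at ωB97M-V/def2-TZVP//B3LYP-D3(BJ)/def2-SVP in the gas phase. Changing the standard state once again, we arrive at a barrier of 17.0 kcal/mol above the reactant at its lowest located minimum, in free energy (low modes after Grimme, 1 M) at ωB97M-V/def2-TZVP//B3LYP-D3(BJ)/def2-SVP in the gas phase.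

Now we hold the structures still and change the method. Level after level on the same structures (the saddle point and the minima on both sides, from B3LYP-D3(BJ)/def2-SVP), the barrier in electronic energy above the reactant at its lowest located minimum in the gas phase reads 21.4 kcal/mol at B3LYP-D3(BJ)/def2-SVP, 20.2 kcal/mol at B3LYP-D3(BJ)/def2-TZVP, 22.6 kcal/mol at M06-2X/def2-TZVP, 19.8 kcal/mol at ωB97X-D/def2-TZVP and 17.2 kcal/mol at ωB97M-V/def2-TZVP. Each of these can also be counted against the method that gave the geometries. In electronic energy in the gas phase, the change from B3LYP-D3(BJ)/def2-SVP to B3LYP-D3(BJ)/def2-TZVP//B3LYP-D3(BJ)/def2-SVP lowers the barrier, counted from the reactant at its lowest located minimum, by 1.2 kcal/mol. In electronic energy in the gas phase, the change from B3LYP-D3(BJ)/def2-SVP to M06-2X/def2-TZVP//B3LYP-D3(BJ)/def2-SVP raises the barrier, counted from the reactant at its lowest located minimum, by 1.2 kcal/mol. In electronic energy in the gas phase, the change from B3LYP-D3(BJ)/def2-SVP to ωB97X-D/def2-TZVP//B3LYP-D3(BJ)/def2-SVP lowers the barrier, counted from the reactant at its lowest located minimum, by 1.6 kcal/mol.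

Where does the step lead? The closure shows a -34.8 kcal/mol reaction energy between the minima at the two ends of the path, in electronic energy at B3LYP-D3(BJ)/def2-SVP in the gas phase. It also shows a -45.6 kcal/mol reaction energy between the minima at the two ends of the path, in electronic energy at ωB97M-V/def2-TZVP//B3LYP-D3(BJ)/def2-SVP in the gas phase.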